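Which bonds have to be made and broken in `O=[C:2]1[CH2:8][C@@H:3](c2ccccc2F)[O:4]1>>O=[C:2]=[CH2:8].Fc1ccccc1[CH:3]=[O:4]`? Two bonds break, C8-C3 and O4-C2. Nothing joins atoms that were apart: what is made is double-bond character, as C8-C2 rises to a double bond and C3-O4 rises to a double bond.

What are you looking at on the left? You have a lactone, a four-membered ring of C2, C8, C3 and O4. C2 is the carbonyl carbon: it carries the outer oxygen and is joined to the ring oxygen O4 and to the methylene carbon C8. C3 carries one hydrogen and the fluorinated phenyl ring, with the fluorine on the ring carbon next to the point of attachment, and it is joined to O4 and C8.

Now look at the two bonds that break. C8-C3 and O4-C2 lie opposite each other in the ring, so one cut through both leaves two fragments. What are they? One fragment holds C2, its outer oxygen and C8: that is ketene, `[CH2:8]=[C:2]=O`, with two double bonds at C2. The other holds C3 and O4: that is the aldehyde `[O:4]=[CH:3]c1ccccc1F`, with the fluorinated phenyl ring still on C3.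

What stays as it was? The phenyl ring and its fluorine keep all their bonds. No hydrogen changes its atom: the two on C8 stay on C8, and the one on C3 stays on C3. One molecule goes in, two come out, and a single saddle point lies between them. How high is it?

No structure was relaxed in a solvent: each number there rests on single points at the gas-phase geometries and is set against the gas phase; energies are electronic, at B3LYP-D3(BJ)/def2-SVP, the barrier counted from the minimum at the reactant end of the path; 0.5 kcal/mol or less counts as about the same. The calculation gives this step a barrier of 49.8 kcal/mol in the gas phase. The conductor-like model raises the barrier by 0.7 kcal/mol in acetonitrile and raises it by 0.4 kcal/mol in toluene: the second counts as about the same as in the gas phase. SMD raises the barrier by 1.6 kcal/mol in acetonitrile and raises it by 1.2 kcal/mol in toluene. Between the conductor-like model and SMD the barrier differs most for acetonitrile: by 0.9 kcal/mol, SMD's being the higher. Charges are IAO charges. The labelled atoms are the carbonyl carbon C2, the methylene carbon C8, the ring carbon C3 that bears the fluorinated phenyl ring, and the ring oxygen O4; C8-C3 and O4-C2 break, and C8-C2 and C3-O4 each rises to a double bond. At the transition state the labelled atoms bear 0.19 e more charge, signs aside, than at the reactant end of the path. Take 100 steps computed alike whose labelled atoms bear over 0.10 e more charge, signs aside, at the transition state: acetonitrile in the conductor-like model lowers the barrier in 64 of them, leaves it about the same in 20 and raises it in 16; this step is among the 16 with the higher barrier; in SMD acetonitrile raises this step's barrier.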